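`Clc1cccc([C@@:6]23[CH:11]=[CH:10][C@@H:8]([CH:3]=[CH:1]2)[CH2:2][CH2:9]3)c1`

Let us start with what sits on the board. C6 is a bridgehead carbon and carries a chlorophenyl ring, its chlorine meta to the bridgehead, while C8, the other bridgehead, carries only hydrogen. Three bridges join these two carbons: C11-C10 and C3-C1, each drawn double, and the saturated C2-C9. We write the step as `Clc1cccc([C@@:6]23[CH:11]=[CH:10][C@@H:8]([CH:3]=[CH:1]2)[CH2:2][CH2:9]3)c1>>Clc1cccc(-[c:6]2[cH:11][cH:10][cH:8][cH:3][cH:1]2)c1.[CH2:2]=[CH2:9]`.

The step drawn here, read from left to right, is a retro-Diels-Alder loss of an alkene from a bicyclooctadiene to an arene.

Reading the drawing, C6-C9 and C8-C2 break, C2-C9 rises to a double bond, and ethylene leaves. The six carbons C6, C11, C10, C8, C3 and C1 stay behind as a new benzene ring bearing the chlorophenyl group.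

The forecaster reasoned that the two bonds would stretch in synchrony. It thought that stretching would govern the barrier. It reasoned that the stabilization of the new ring would develop only late. The aryl group on C6 should help by delocalizing partial radical character at that carbon. The forecaster expected a clearly exothermic step from the aromatic sextet and the free alkene gained. It reasoned that trading two sigma bonds for two new pi bonds plus that stabilization would limit the release.

Before any energy goes on the board, we fix one convention: barriers are counted from the reactant at its lowest located minimum; unless something else is named they are given in electronic energy, in the gas phase, at ωB97M-V/def2-TZVP//B3LYP-D3(BJ)/def2-SVP. For the bare saddle point, the calculation gives a barrier of 33.9 kcal/mol in electronic energy above the reactant at its lowest located minimum at ωB97M-V/def2-TZVP//B3LYP-D3(BJ)/def2-SVP in the gas phase. Concerning the height of this saddle point, the blind forecast of 38.0 kcal/mol for the barrier in electronic energy above the reactant at its lowest located minimum at ωB97M-V/def2-TZVP//B3LYP-D3(BJ)/def2-SVP in the gas phase was 4.1 kcal/mol too high.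

Now we change what we count and leave the structures alone. The next kind of energy brings a barrier of 31.3 kcal/mol in electronic energy with zero-point energy above the reactant at its lowest located minimum at ωB97M-V/def2-TZVP//B3LYP-D3(BJ)/def2-SVP in the gas phase. The enthalpy of activation is the difference in enthalpy between the saddle point and the reactant, the heat it takes to reach that point at constant pressure. For this step we write down a barrier of 31.7 kcal/mol in enthalpy above the reactant at its lowest located minimum at ωB97M-V/def2-TZVP//B3LYP-D3(BJ)/def2-SVP in the gas phase. Free energy comes next, with a barrier of 30.9 kcal/mol in free energy (harmonic, 1 atm) above the reactant at its lowest located minimum at ωB97M-V/def2-TZVP//B3LYP-D3(BJ)/def2-SVP in the gas phase. Treating the low modes apart brings a barrier of 31.0 kcal/mol in free energy (low modes after Grimme, 1 atm) above the reactant at its lowest located minimum at ωB97M-V/def2-TZVP//B3LYP-D3(BJ)/def2-SVP in the gas phase. Moving to the other standard state, we have a barrier of 30.9 kcal/mol in free energy (harmonic, 1 M) above the reactant at its lowest located minimum at ωB97M-V/def2-TZVP//B3LYP-D3(BJ)/def2-SVP in the gas phase. With the low modes treated apart once again, we have a barrier of 31.0 kcal/mol in free energy (low modes after Grimme, 1 M) above the reactant at its lowest located minimum at ωB97M-V/def2-TZVP//B3LYP-D3(BJ)/def2-SVP in the gas phase.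

Where does the step lead? The path closes with a -6.6 kcal/mol reaction energy in electronic energy between the minima at the two ends of the path at ωB97M-V/def2-TZVP//B3LYP-D3(BJ)/def2-SVP in the gas phase. We also note a -12.5 kcal/mol reaction energy in electronic energy between the minima at the two ends of the path at B3LYP-D3(BJ)/def2-SVP in the gas phase. Separation brings a -1.7 kcal/mol reaction energy in electronic energy between the separate, relaxed molecules of the two sides at ωB97M-V/def2-TZVP//B3LYP-D3(BJ)/def2-SVP in the gas phase. The blind forecast of -17.0 kcal/mol for the reaction energy in electronic energy between the separate, relaxed molecules of the two sides at ωB97M-V/def2-TZVP//B3LYP-D3(BJ)/def2-SVP in the gas phase was 15.3 kcal/mol too low.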